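`CC(=O)N(C)[C:5]1=[CH:4][CH:3]=[CH:7][C@H:6]1[SiH:9](C)C`

On C6 of the five-membered ring sits the silicon atom Si9, with two methyl groups and a hydrogen on it; C6 also bears one hydrogen of its own. Next to it stands C5, which carries a nitrogen bearing a methyl group and an acetyl group: `CC(=O)N(C)[C:5]1=[CH:4][CH:3]=[CH:7][C@H:6]1[SiH:9](C)C>>CC(=O)N(C)[C@:5]1([SiH:9](C)C)[CH:4]=[CH:3][CH:7]=[CH:6]1`. As drawn, from left to right, this step is a [1,5]-sigmatropic shift of a silyl group around a cyclopentadiene ring.

Read from the drawing, Si9-C5 forms and Si9-C6 breaks, leaving silicon and nitrogen on the same carbon, C5. In the ring, C5-C4 and C3-C7 drop to single bonds, while C4-C3 and C6-C7 rise to double bonds.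

A sceptic asks two things here. How high is the barrier, and how far does that number differ from level to level? The saddle point and the minima on both sides were optimised at B3LYP-D3(BJ)/def2-SVP in the gas phase, and each other level named below is a single point on those geometries. Unless something else is named, an energy here is an electronic energy at B3LYP-D3(BJ)/def2-SVP in the gas phase, and a barrier is counted from the reactant at its lowest located minimum.

For Si9 passing from C6 to C5, the calculation finds a barrier in electronic energy above the reactant at its lowest located minimum at B3LYP-D3(BJ)/def2-SVP in the gas phase that comes to 17.1 kcal/mol. Between the two ends of the step lies a reaction energy in electronic energy between the separate, relaxed molecules of the two sides at B3LYP-D3(BJ)/def2-SVP in the gas phase that comes to 7.3 kcal/mol.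

Which numbers come from the level that shares its basis set with the geometry's own? On those same geometries the answer is a barrier in electronic energy above the reactant at its lowest located minimum at B3LYP/def2-SVP//B3LYP-D3(BJ)/def2-SVP in the gas phase that comes to 18.6 kcal/mol, and for the two ends a reaction energy in electronic energy between the separate, relaxed molecules of the two sides at B3LYP/def2-SVP//B3LYP-D3(BJ)/def2-SVP in the gas phase that comes to 8.5 kcal/mol. Going from B3LYP-D3(BJ)/def2-SVP to B3LYP/def2-SVP//B3LYP-D3(BJ)/def2-SVP, in electronic energy in the gas phase, raises the barrier, counted from the reactant at its lowest located minimum, by 1.5 kcal/mol.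

And if the basis set is exchanged while the functional of the geometry's own level stays? Then the result is a barrier in electronic energy above the reactant at its lowest located minimum at B3LYP-D3(BJ)/6-31G(d)//B3LYP-D3(BJ)/def2-SVP in the gas phase that comes to 17.4 kcal/mol, with a reaction energy in electronic energy between the separate, relaxed molecules of the two sides at B3LYP-D3(BJ)/6-31G(d)//B3LYP-D3(BJ)/def2-SVP in the gas phase that comes to 7.0 kcal/mol. Going from B3LYP-D3(BJ)/def2-SVP to B3LYP-D3(BJ)/6-31G(d)//B3LYP-D3(BJ)/def2-SVP, in electronic energy in the gas phase, moves the barrier, counted from the reactant at its lowest located minimum, by 0.3 kcal/mol, which counts as about the same.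

What does another functional say on that second basis set? The computed answer is a barrier in electronic energy above the reactant at its lowest located minimum at M06-2X/6-31G(d)//B3LYP-D3(BJ)/def2-SVP in the gas phase that comes to 15.0 kcal/mol, next to a reaction energy in electronic energy between the separate, relaxed molecules of the two sides at M06-2X/6-31G(d)//B3LYP-D3(BJ)/def2-SVP in the gas phase that comes to 7.4 kcal/mol. Going from B3LYP-D3(BJ)/def2-SVP to M06-2X/6-31G(d)//B3LYP-D3(BJ)/def2-SVP, in electronic energy in the gas phase, lowers the barrier, counted from the reactant at its lowest located minimum, by 2.1 kcal/mol.

One level remains, with a functional and a basis set of its own. What does it give? On the same geometries there comes a barrier in electronic energy above the reactant at its lowest located minimum at ωB97X-D/6-311+G(d,p)//B3LYP-D3(BJ)/def2-SVP in the gas phase that comes to 18.1 kcal/mol. Beside it stands a reaction energy in electronic energy between the separate, relaxed molecules of the two sides at ωB97X-D/6-311+G(d,p)//B3LYP-D3(BJ)/def2-SVP in the gas phase that comes to 7.7 kcal/mol.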